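A phenyl ring on one nitrogen, a furan ring on the neighbouring carbon, and hydrogens alone on boron and on the second nitrogen: these are the groups at the reacting atoms of `[BH3-:9][NH3+:7].c1ccc(/[N:6]=[CH:4]/c2ccco2)cc1>>[BH2:9][NH2:7].c1ccc([NH:6][CH2:4]c2ccco2)cc1`. The step drawn here, read from left to right, is a transfer of two hydrogens from an amine borane to an imine.

The amine borane is ammonia borane, `[BH3-:9][NH3+:7]`. B9 and N7 are joined by a single bond and each carries three hydrogens, with a formal plus charge on N7 and a formal minus charge on B9. H9 is one of the three hydrogens on B9, and H7 is one of the three on N7. The imine is `[CH:4](=[N:6]\c1ccccc1)/c1ccco1`. Its double bond C4-N6 joins C4, which bears one hydrogen and the furan ring, to N6, which bears the phenyl ring and no hydrogen. C4 is attached to the ring carbon next to the furan oxygen, and the furan ring has five ring atoms. N6 is attached directly to a carbon of the six-membered phenyl ring. No bond within either ring is among those that change.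

H7-N7 breaks and H7-N6 forms, so H7 passes from nitrogen to nitrogen. B9-H9 breaks and H9-C4 forms, so H9 passes from boron to carbon. C4-N6 drops to a single bond. New in the amine `c1ccc([NH:6][CH2:4]c2ccco2)cc1` are the former H7 on N6, which now bears the phenyl ring as well as C4, and the former H9 on C4, now a methylene carbon bearing the furan ring. The other product, `[BH2:9][NH2:7]`, has two hydrogens on B9 and two on N7, and it is drawn with no formal charges.

Geometries from B3LYP-D3(BJ)/def2-SVP; on them electronic energies in the gas phase, barriers from the separated molecules. Between B3LYP-D3(BJ)/def2-SVP and ωB97M-V/def2-TZVP this step's barrier moves by +6.9 kcal/mol: from 5.8 kcal/mol to 12.7 kcal/mol. The 44 steps of its class computed alike show +7.1 kcal/mol in the median for that change, eight of ten between +6.5 kcal/mol and +8.5 kcal/mol: this step lies inside that span. The barrier at B3LYP-D3(BJ)/def2-SVP with the class's median added came within 1.4 kcal/mol of the barrier at ωB97M-V/def2-TZVP in eight of ten or more of these steps: allow for as much on a next step of the class. This step's own sum, 12.9 kcal/mol, misses its barrier at ωB97M-V/def2-TZVP by 0.2 kcal/mol: within the allowance.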